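The bonds to be made and broken are named by the atom labels of the reaction as drawn: `O=[C:4]=[CH:9]C(F)(F)F.CC(C(C)C)=[C:6]=[O:3]>>C/C(C(C)C)=[C:6]1\[C@H:9](C(F)(F)F)[C:4](=O)[O:3]1`. The step drawn here, read from left to right, is a [2+2] cycloaddition of two ketenes to a 4-alkylidene beta-lactone (the diketene type). C9-C6 and C4-O3 are the two bonds that form. No bond is lost outright: C9-C4 and C6-O3, each double in its reactant, each drops to a single bond.

One ketene is `O=[C:4]=[CH:9]C(F)(F)F`. Its central carbon, C4, carries a doubly bonded oxygen and a double bond to C9. C9 bears one hydrogen and the trifluoromethyl group. The other ketene is `CC(C(C)C)=[C:6]=[O:3]`. Its central carbon, C6, has a double bond to O3 and a double bond to an unlabelled carbon, which bears a methyl group and an isopropyl group and no hydrogen. The trifluoromethyl ketene enters through its carbon-carbon double bond, C9-C4, and the other ketene through its carbon-oxygen double bond, C6-O3. The oxygen on C4 carries no label, and its double bond to C4 stands in both the reactant and the product.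

The product, `C/C(C(C)C)=[C:6]1\[C@H:9](C(F)(F)F)[C:4](=O)[O:3]1`, holds a four-membered ring of C6, C9, C4 and O3. In that ring C9 is a stereocentre with its hydrogen and its trifluoromethyl group, drawn in one configuration. C4 is now a carbonyl carbon bonded to O3, and C6 bears an exocyclic double bond to the carbon with the methyl and isopropyl groups, drawn in one geometry.

Both barriers count from the separated molecules, at B3LYP-D3(BJ)/def2-SVP in the gas phase, with geometries and harmonic frequencies of that level; in this class two molecules meet at the saddle point. Vibrations keep half a quantum each even at absolute zero: the zero-point energy; its change on the way to the saddle point goes into the barrier. 24.3 kcal/mol in electronic energy, 25.2 kcal/mol with zero-point energy: a correction of +0.9 kcal/mol. Four in five of 272 counted reactions of the class show a correction from +0.8 kcal/mol to +1.9 kcal/mol, median +1.3 kcal/mol. What to try on a further reaction of the class: add 1.3 kcal/mol, allow a margin of 0.6 kcal/mol; at least four cases in five stayed inside that. This reaction's own sum, 25.6 kcal/mol, misses the computed 25.2 kcal/mol by 0.4 kcal/mol: inside the margin.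

How often such an estimate holds was counted on some computed cases of the class; for further cases it may hold less often.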